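`C/[N+:1]([CH2-:2])=[CH:4]\[C:8](C)=O.CO[C:9]#[CH:6]`

Let me start with what has to be made and what has to go, and keep your eye on the labels. Two new bonds are drawn: C4-C9 and C2-C6. Nothing in the drawing is cut outright, and no atom leaves either partner. What you do see is that C9-C6, a triple bond on the left, is a double bond on the right, and that N1-C4, a double bond on the left, is a single bond on the right. Here is the reaction as drawn: `C/[N+:1]([CH2-:2])=[CH:4]\[C:8](C)=O.CO[C:9]#[CH:6]>>CO[C:9]1=[CH:6][CH2:2][N:1](C)[C@@H:4]1[C:8](C)=O`

The step drawn here, read from left to right, is a 1,3-dipolar cycloaddition of an azomethine ylide to an alkyne.

Take the partners one at a time. On the left stands `C/[N+:1]([CH2-:2])=[CH:4]\[C:8](C)=O`. Read it along its chain: C2 is a methylene end with a formal negative charge, and it is bonded to N1, which carries the formal positive charge and a methyl group. N1 has a double bond to C4, and C4 bears C8, a carbonyl carbon with a methyl group of its own. The other partner is `CO[C:9]#[CH:6]`: C9 carries the methoxy group, C6 carries a hydrogen, and the triple bond joins the two.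

On the right stands `CO[C:9]1=[CH:6][CH2:2][N:1](C)[C@@H:4]1[C:8](C)=O`. Walk round it: C9, C6, C2, N1, C4, and back to C9. The product has a five-membered ring. N1 keeps its methyl group, C4 keeps the carbonyl group, and C9 keeps the methoxy group.

Now walk the path. For everything that comes, the setting, unless another is named: electronic energy, B3LYP-D3(BJ)/def2-SVP, the gas phase, with a barrier measured from the complex of the two partners. Bond orders are Wiberg bond orders in the IAO basis.

Watch the pairs C4, C9 and C2, C6 along the path. At 2% of the stretch of the path in which the bonds change, the electronic energy at B3LYP-D3(BJ)/def2-SVP in the gas phase is 6.4 kcal/mol above the complex of the two partners, with C4-C9 at 2.76 Å (bond order 0.05), C2-C6 at 2.80 Å (0.06).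

The transition state has the s-cis shape, with the oxygen of the carbonyl group on C4 on the same side of its bond to C4 as the double bond C4-N1. How high is the climb? In the calculation, the summit stands at a barrier of 9.8 kcal/mol at B3LYP-D3(BJ)/def2-SVP in the gas phase, in electronic energy, above the complex of the two partners. Beside it, the calculation also has a barrier of 10.0 kcal/mol at ωB97M-V/def2-TZVP//B3LYP-D3(BJ)/def2-SVP in the gas phase, in electronic energy, above the complex of the two partners.

Where does the transition state lie? 33% of the stretch of the path in which the bonds change lies before the transition state. Is that early or late? Early or late is judged here by the bond orders: on average the two forming bonds have come 21% of their way at the transition state (early under 40%, late over 60%), which makes it early; the place on the way, in per cent of the stretch, is a second measure.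

Do C4-C9 and C2-C6 change together or one after the other? Along the path C2-C6 and C4-C9 change together. Which of the two has come further at the transition state? C2-C6 and C4-C9 are about equally far along at the transition state. And where along the stretch does each bond reach its halfway mark? C4-C9 is half changed at 54% of the stretch of the path in which the bonds change, and C2-C6 is half changed at 51% of that stretch. The path has a single stage.

Back to C4-C9 and C2-C6, beyond the transition state. At 77% of the stretch of the path in which the bonds change, the electronic energy at B3LYP-D3(BJ)/def2-SVP in the gas phase is 25.8 kcal/mol below the complex of the two partners, with C4-C9 at 1.89 Å (bond order 0.75), C2-C6 at 1.83 Å (0.84).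

From the point at 77% of that stretch the energy has 44.5 kcal/mol yet to fall to the minimum at the product end of the path. The calculation gives a reaction energy of -70.3 kcal/mol at B3LYP-D3(BJ)/def2-SVP in the gas phase, in electronic energy, between the minima at the two ends of the path.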